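`CO[C:3](=[O:2])[CH-:4][N+:9]#[C:1]C[Si](C)(C)C>>CO[c:3]1[o:2][c:1](C[Si](C)(C)C)[n:9][cH:4]1`

`CO[C:3](=[O:2])[CH-:4][N+:9]#[C:1]c1ccc(F)cc1>>CO[c:3]1[o:2][c:1](-c2ccc(F)cc2)[n:9][cH:4]1`

Each of the two reactions drawn here, read from left to right, is a ring closure of a C-acyl nitrile ylide to an oxazole.

Both the (trimethylsilyl)methyl member and the 4-fluorophenyl member start from the same chain of atoms: a methyl ester, with carbonyl carbon C3 and carbonyl oxygen O2, is joined through C3 to C4, which carries one hydrogen and a formal negative charge. C4 is bonded to N9, which carries a formal positive charge and is triply bonded to C1. In both reactions one new bond forms, C1-O2, and no bond breaks as drawn. C3-O2 drops to a single bond, C4-C3 rises to a double bond, and C1-N9, triple in the ylide, is drawn double in the oxazole. The one group that is changed sits directly on C1, the atom that gains the new bond: a methylene carrying a trimethylsilyl group in the (trimethylsilyl)methyl member, and a benzene ring with fluorine para to C1 in the 4-fluorophenyl member. Each product is a neutral oxazole, a five-membered ring holding one oxygen and one nitrogen. Its methoxy group stands on C3, and the changed group remains on C1.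

Both kinds of energy are computed on one set of geometries, optimised at B3LYP-D3(BJ)/def2-SVP, with the harmonic frequencies from there; either member's barrier starts from the reactant at its lowest located minimum; the level and the medium stay the same throughout: B3LYP-D3(BJ)/def2-SVP, in the gas phase; two barriers that lie 1.0 kcal/mol or less apart count as too close to call; the free energies are for 298.15 K, each molecule taken as an ideal gas at 1 atm.

The (trimethylsilyl)methyl member's barrier stands at 9.6 kcal/mol and the 4-fluorophenyl member's at 7.1 kcal/mol in electronic energy; between the two lies a gap of 2.5 kcal/mol, the 4-fluorophenyl member being the lower.

The barriers in free energy are 9.1 kcal/mol for the (trimethylsilyl)methyl member and 7.9 kcal/mol for the 4-fluorophenyl member: the 4-fluorophenyl member has the lower barrier, by 1.2 kcal/mol.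

Going from electronic energy to free energy, the barrier of the (trimethylsilyl)methyl member moves by -0.5 kcal/mol, that of the 4-fluorophenyl member by +0.8 kcal/mol; the 4-fluorophenyl member's barrier less the (trimethylsilyl)methyl member's makes a gap of -2.5 kcal/mol before the change and of -1.2 kcal/mol after, a move of 1.3 kcal/mol.

Taking the counted pairs of the class together, 39 pairs of 40 reactions, the same change of the kind of energy moves a barrier by 0.8 kcal/mol in the median and a pair's gap by 0.4 kcal/mol, sizes without sign; eight of ten gaps move by 0.9 kcal/mol or less; of the 22 pairs whose gap is called in electronic energy, the order in free energy is the same in 16, the reverse in none and too close to call in 6; this pair is one of those counted.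

As for a further pair of this class, carry the gap over from electronic energy to free energy unchanged and allow 0.9 kcal/mol, which covers eight cases of ten; a barrier by itself moves by 0.8 kcal/mol in the median, at least twice as far as a gap (0.4 kcal/mol); the 0.9 kcal/mol comes from the spread of the gaps' moves and says nothing of the error of the harmonic treatment.

This pair's own move of the gap, 1.3 kcal/mol, lies beyond the 0.9 kcal/mol that covers eight cases of ten; and the order stands: the lower barrier is the 4-fluorophenyl member's in electronic energy and in free energy.

How often such an estimate holds was counted on some computed cases of the class; for further cases it may hold less often.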